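`C[C:8](=[CH2:2])[C:7](F)=[CH2:3].FC(F)[CH:1]=[O:6]`

What stays the same in both reactions is the diene, `[CH2:2]=[C:8](C)[C:7](=[CH2:3])F`, with its fluorine on C7 and its methyl group on C8, and the aldehyde carbon C1 with its oxygen O6 that meets it. With the difluoromethyl group on C1 we draw `C[C:8](=[CH2:2])[C:7](F)=[CH2:3].FC(F)[CH:1]=[O:6]>>C[C:8]1=[C:7](F)[CH2:3][C@H:1](C(F)F)[O:6][CH2:2]1`, and with the dimethoxymethyl group we draw `C[C:8](=[CH2:2])[C:7](F)=[CH2:3].COC(OC)[CH:1]=[O:6]>>COC(OC)[C@@H:1]1[CH2:3][C:7](F)=[C:8](C)[CH2:2][O:6]1`. Let us mark the same atoms in both drawings. C3-C1 forms and C2-O6 forms, closing a ring of six atoms, while C1-O6, C2-C8 and C3-C7 each drop to a single bond and C7-C8 rises to a double bond.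

The one change is the group on C1, an atom that gains a bond in this step. That group stands directly on one end of C3-C1 and one atom away from O6, the oxygen end of C2-O6. What does this swap do to the barrier? What does it do at the transition state, bond by bond? And where does each step end?

We need a convention before any energy goes on the board: what follows is electronic energy at ωB97M-V/def2-TZVP on geometries from B3LYP-D3(BJ)/def2-SVP in the gas phase, with each barrier counted from the separated molecules, wherever nothing else is named. For the swap itself, going from the difluoromethyl member to the dimethoxymethyl member raises the barrier in electronic energy above the separated molecules at ωB97M-V/def2-TZVP//B3LYP-D3(BJ)/def2-SVP in the gas phase by 1.9 kcal/mol, from 19.0 kcal/mol to 20.9 kcal/mol.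

Now we look at each transition state in turn. The difluoromethyl member has an endo transition state, its reacting atoms forming a ring of six. The dimethoxymethyl member has an endo transition state with a ring of six reacting atoms as well. For the talk of bonds and charges, the bond orders are of Wiberg's kind, in the IAO basis and the charges are IAO charges, at B3LYP-D3(BJ)/def2-SVP. We begin with C3-C1, which ends on the carbon bearing the group, and then set C2-O6 beside it, which ends on the oxygen attached to that carbon. Which of the two has come further with the difluoromethyl group in place? In the calculation, at the transition state of the difluoromethyl member, C2-O6 is less advanced than C3-C1. And with the dimethoxymethyl group on C1? Here, at the transition state of the dimethoxymethyl member, C3-C1 is further along than C2-O6.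

What of the overall progress of the two new bonds, the charges at the four atoms on their ends, and how evenly the bonds change? Set side by side, the two members are about the same in the mean share of their change in bond order that the two forming bonds have made, the charge on C3, the charge on C2, the charge on C1, the charge on O6 and the synchronicity, all at the transition state.

Where does each step end? In the computed energies, the reaction energy in electronic energy between the separate, relaxed molecules of the two sides at ωB97M-V/def2-TZVP//B3LYP-D3(BJ)/def2-SVP in the gas phase for the dimethoxymethyl member, -31.7 kcal/mol, is higher than that for the difluoromethyl member, -34.1 kcal/mol. We close the board with a second pair of barriers: the barrier in electronic energy above the separated molecules at B3LYP-D3(BJ)/def2-SVP in the gas phase for the dimethoxymethyl member, 15.0 kcal/mol, is higher than that for the difluoromethyl member, 12.7 kcal/mol.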